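How far has each of the two new bonds come by the time the saddle point is reached? To ask this with care, begin with the drawing: `FC(F)(F)[C:7]#[N+:6][S-:3].C1C[C:5](=[O:1])C1>>FC(F)(F)[C:7]1=[N:6][S:3][C:5]2(CCC2)[O:1]1`. The step drawn here, read from left to right, is a 1,3-dipolar cycloaddition of a nitrile sulfide to a carbonyl group. Partner A is `FC(F)(F)[C:7]#[N+:6][S-:3]`, which bears S3, N6 and C7, and partner B is `[O:1]=[C:5]1CCC1`, which bears O1 and C5.

What can be read off the structures? C7 carries the trifluoromethyl group and is bonded to N6, which is bonded to S3. Partner B is a four-membered ring with one carbonyl group. C5 is its carbonyl carbon and O1 its oxygen. The product has a five-membered ring that shares one atom with the four-membered ring. That shared atom is C5. Two bonds form, C7-O1 and S3-C5. O1-C5 drops to a single bond, and C7-N6 is drawn triple on the left and double on the right.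

The drawing stops there. It gives no distances, no charges and no energies, so each of these has to be asked for in turn.

How long are the forming bonds at the saddle point? The optimised structure has 1.87 Å for C7-O1 and 2.76 Å for S3-C5 at the transition state. The product has C7-O1 at 1.35 Å at the product end of the path and S3-C5 at 1.88 Å.

A distance is still no measure of bonding, so the next thing to know is the bond order. The bond orders are of Wiberg's kind, in the IAO basis and the charges are IAO charges, at B3LYP-D3(BJ)/def2-SVP. The saddle point carries C7-O1 with a bond order of 0.36 at the transition state and S3-C5 with a bond order of 0.27. How much of the full change is that? C7-O1 has covered 33% of the way to its product bond order, and S3-C5 has covered 29% of the way to its product bond order. C7-O1 and S3-C5 are about equally far along at the transition state. Along the path the bonds change in one stage, and this is an early transition state.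

Does the motion across the saddle point share out the same way? The structure has a single imaginary frequency of 383i cm-1. C7-O1 makes up 72% of the stretching of the two forming bonds in the imaginary mode, and S3-C5 makes up 28% of the stretching of the two forming bonds in the imaginary mode.

Which partner gives electrons? Partner B has given up 0.03 e of charge at the transition state, and partner A has taken up 0.03 e of charge at the transition state.

How high is the pass, and how much does the answer depend on the method? What follows is electronic energy at ωB97M-V/def2-TZVP on geometries from B3LYP-D3(BJ)/def2-SVP in the gas phase wherever nothing else is named, with each barrier counted from the separated molecules. In the calculation, on the geometries optimised at B3LYP-D3(BJ)/def2-SVP, the saddle point's and those of the minima on both sides, the barrier in electronic energy above the separated molecules in the gas phase comes to 4.7 kcal/mol at B3LYP-D3(BJ)/def2-SVP, 7.8 kcal/mol at B3LYP-D3(BJ)/def2-TZVP, 6.4 kcal/mol at M06-2X/6-31G(d), 6.3 kcal/mol at PBE0-D3(BJ)/def2-TZVP and 6.6 kcal/mol at ωB97M-V/def2-TZVP.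

What does it cost to bend each partner into shape, and what does their contact pay back? For this split, the 18.5 kcal/mol of electronic energy to distort partner A, the 5.5 kcal/mol of electronic energy to distort partner B and the electronic interaction energy of -19.3 kcal/mol between them add up to the barrier of 4.7 kcal/mol in electronic energy above the separated molecules at B3LYP-D3(BJ)/def2-SVP in the gas phase.

Where does the step end? The path closes with a reaction energy of -45.4 kcal/mol in electronic energy between the separate, relaxed molecules of the two sides at ωB97M-V/def2-TZVP//B3LYP-D3(BJ)/def2-SVP in the gas phase.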